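Look at the groups on and next to the reacting atoms in this step: `C/[C:5](=[CH:2]/[C:7](c1cc(F)cc(F)c1)=[O:8])[O:3][SiH3:9]>>C[C:5](/[CH:2]=[C:7](/c1cc(F)cc(F)c1)[O:8][SiH3:9])=[O:3]`. The step drawn here, read from left to right, is a 1,5-shift of a silyl group between the two oxygens of a silyl enol ether of a 1,3-dicarbonyl compound. Start with the reactant, `C/[C:5](=[CH:2]/[C:7](=[O:8])c1cc(F)cc(F)c1)[O:3][SiH3:9]`. What does C5 carry? A methyl group, the oxygen O3 and a double bond to C2. O3 bears the silyl group, whose silicon, Si9, carries three hydrogens. C2 has one hydrogen and links C5 to C7. And C7? It carries the carbonyl oxygen O8 and a phenyl ring with two fluorine atoms, both meta to the ring carbon joined to C7. You can trace a chain of five atoms, O3, C5, C2, C7 and O8, with an oxygen at each end and the silicon on one of those two oxygens.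

Which bonds change? Two are made or broken outright: O3-Si9 breaks and O8-Si9 forms. The other four lie along the chain and change their order. C5-O3 rises to a double bond. C2-C5 drops to a single bond. C7-C2 rises to a double bond. O8-C7 drops to a single bond. The methyl group, the fluorinated ring and the hydrogens on C2 and Si9 stand in the same places on both sides of the arrow.

What do you have at the end? The product is `C[C:5](=[O:3])/[CH:2]=[C:7](\[O:8][SiH3:9])c1cc(F)cc(F)c1`: C5 now bears a carbonyl oxygen, O3, beside its methyl group, and the silyl group is on O8, attached to the carbon that carries the fluorinated ring.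

Electronic energies in the gas phase, barriers from the reactant at its lowest located minimum; both levels on geometries from B3LYP-D3(BJ)/def2-SVP. 4.8 kcal/mol at B3LYP-D3(BJ)/def2-SVP, 5.0 kcal/mol at B3LYP-D3(BJ)/def2-TZVP: this step's barrier moves by +0.2 kcal/mol between the two. In its class, 96 steps computed alike, the same change comes to +0.7 kcal/mol in the median and to between +0.2 kcal/mol and +1.4 kcal/mol in eight of ten: this step lies at the lower edge of that span. The barrier at B3LYP-D3(BJ)/def2-SVP with the class's median added came within 0.7 kcal/mol of the barrier at B3LYP-D3(BJ)/def2-TZVP in eight of ten or more of these steps: allow for as much on a next step of the class. For this step the sum is 5.5 kcal/mol and the barrier at B3LYP-D3(BJ)/def2-TZVP 5.0 kcal/mol: 0.5 kcal/mol apart, within the allowance; taken as it is, the barrier at B3LYP-D3(BJ)/def2-SVP misses that at B3LYP-D3(BJ)/def2-TZVP by 0.2 kcal/mol; this step is one of the 96 steps counted.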